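The forecaster in this case could see the structures, the bonds that change, the level and the medium. It could see no number of the calculation. The step is drawn as `CO/[CH:8]=[CH:7]/[CH:3]=[C:2](/Cl)[CH3:5]>>CO[CH2:8]/[CH:7]=[CH:3]\[C:2](Cl)=[CH2:5]`. The step drawn here, read from left to right, is a [1,5]-sigmatropic hydrogen shift.

The methyl carbon C5 stands on C2, which also bears the chlorine, and C8 at the other end of the diene carries the methoxy group. H5 moves from C5 to C8: the H5-C5 bond breaks and the H5-C8 bond forms, C5-C2 and C3-C7 gain double-bond character, and C2-C3 and C7-C8 drop to single bonds.

The forecaster pictured the diene curling until C5 and C8 stood close, with H5 shared between these two carbons in one concerted event. The forecaster assumed that the lowest reactant form would be extended, and that reaching the curled shape would add to the barrier. It thought H5-C5 a strong methyl bond and expected the shift to be demanding. The methoxy group on C8 was thought to help C8 accept the hydrogen, which should trim the barrier somewhat. The chlorine on C2 was thought to exert only a mild inductive pull. The forecaster argued that the product would give up the conjugation between the methoxy group and the diene, and that the step would be somewhat uphill. The forecaster concluded that the transition state would be central. It expected H5-C8 at that point to be a little longer than H5-C5.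

The level is ωB97M-V/def2-TZVP//B3LYP-D3(BJ)/def2-SVP in the gas phase, the energies are given in electronic energy and a barrier is counted from the reactant at its lowest located minimum, unless something else is named. The calculation arrives at a 44.8 kcal/mol barrier at ωB97M-V/def2-TZVP//B3LYP-D3(BJ)/def2-SVP in the gas phase, in electronic energy, above the reactant at its lowest located minimum. The blind forecast of 37.0 kcal/mol for the barrier in electronic energy above the reactant at its lowest located minimum at ωB97M-V/def2-TZVP//B3LYP-D3(BJ)/def2-SVP in the gas phase was 7.8 kcal/mol too low. The step as a whole comes to an 11.2 kcal/mol reaction energy at ωB97M-V/def2-TZVP//B3LYP-D3(BJ)/def2-SVP in the gas phase, in electronic energy, between the reactant and the product, each at its lowest located minimum. The saddle point has a single imaginary frequency of 1562i cm-1, and the path has a single stage.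

In the geometry, the bond that breaks starts from H5-C5 at 1.10 Å at the reactant end of the path. The optimised structure then has H5-C5 at 1.47 Å at the transition state. The forecast of 1.40 Å for H5-C5 was 0.07 Å too short, which counts as a hit. The bond that forms appears in the same structure, with H5-C8 at 1.41 Å. The forecast of 1.45 Å for H5-C8 was 0.04 Å too long, which counts as a hit. H5-C5 at the transition state, 1.47 Å, is longer than H5-C8, 1.41 Å. The forecast that H5-C8 would be the longer of the two does not hold. The path closes with H5-C8 at 1.11 Å at the product end of the path.

How far has each bond come? The charges are IAO charges and the bond orders are of Wiberg's kind, in the IAO basis, at B3LYP-D3(BJ)/def2-SVP. The migrating atom carries 0.14 e on H5 at the reactant end of the path and then 0.12 e on H5 at the transition state. The carbon it leaves has -0.39 e on C5 at the reactant end of the path and then -0.34 e on C5 at the transition state. The carbon it approaches has 0.07 e on C8 at the reactant end of the path and then 0.00 e on C8 at the transition state. The two bonds to the migrating atom stand at an H5-C8 bond order of 0.47 and an H5-C5 bond order of 0.43. The carbon frame shows a C5-C2 bond order of 1.38 and a C2-C3 bond order of 1.40. Alongside these stand a C3-C7 bond order of 1.49 and a C7-C8 bond order of 1.28. H5-C8 makes up 50% of the stretching of the two forming and breaking bonds in the imaginary mode, and H5-C5 makes up 50% of the stretching of the two forming and breaking bonds in the imaginary mode. Along the path H5-C5 and H5-C8 change together. H5-C8 has made 51% of its change in bond order at the transition state, and H5-C5 has made 55% of its change in bond order. On average the two forming and breaking bonds stand at 53% of their change in bond order. The blind forecast that the transition state would be central holds: the transition state is central.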